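What the forecaster could see were the structures, the bonds that change, the level, the medium and what was asked; it could see no number of the calculation. The reaction as drawn is `C(=O)(c1cccc(c1[O-])[N+:8]([O-:4])=O)Nc1c(c(ccc1)C)C.[CH3:6][Br:3]>>[N+:8]([O:4][CH3:6])(=O)c1c([O-])c(ccc1)C(=O)Nc1c(c(ccc1)C)C.[Br-:3]`. The change drawn is a displacement of halide from an alkyl halide by an anion.

Reading the drawing, O4 is an oxygen of the nitro group on N8, and C6 is the methyl carbon of the bromomethane. The substrate also has a ring oxygen with a formal negative charge. The ring carbon bearing that oxygen stands between the carbon with the nitro group and the carbon with the amide. O4-C6 forms and C6-Br3 breaks. The substrate is an anion, the methylated product is neutral overall, and bromide carries the charge on the other side of the arrow.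

The forecaster reasoned that the charge of the substrate would sit mainly on the ring oxygen. It reasoned that only part of that charge would reach O4. It expected a nitro oxygen to be a much weaker and less basic nucleophile than an ordinary phenoxide. The forecaster concluded that the barrier should be clearly above that of an ordinary phenoxide with bromomethane. The forecaster expected the step to be clearly uphill. The forecaster inferred that the transition state would be late. It reasoned that the weak nucleophile would need considerable departure of bromide before it could bond effectively. It expected the carbon-bromine bond to be substantially stretched from its normal length. It pictured the forming O4-C6 bond as fairly advanced. It expected O4-C6 to be clearly longer than a finished carbon-oxygen single bond.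

Now the calculation. Both geometries and energies were computed with a neural network potential, OrbMol v2. Energies are gas-phase electronic energy, measured from the two partners' complex, unless noted. This methyl transfer has a barrier that comes to 27.2 kcal/mol. The blind forecast of 25.0 kcal/mol for the barrier was 2.2 kcal/mol too low. The barrier rests on a single initial conformer.

Next comes the bonding around the methyl carbon. The charges and the Wiberg bond orders were taken from GFN2-xTB. The bonding around C6 comes out as O4-C6 with a bond order of 0.49 at the saddle point and C6-Br3 with a bond order of 0.39. Within the nitro group there is N8-O4 with a bond order of 1.22.

Now the distances, beginning with the bond to bromine. The bromomethane shows C6-Br3 of length 1.95 Å in the path's first minimum. Opposite that stands a C6-Br3 distance of 2.58 Å at the transition state. The guess of 2.40 Å for C6-Br3 lay 0.18 Å too short.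

The oxygen side remains. The methylated product shows O4-C6 at 1.48 Å at the product end of the path. Opposite that stands an O4-C6 distance of 1.82 Å in the transition state. The guess of 2.00 Å for O4-C6 ended up 0.18 Å too long. The potential was trained to match ωB97M-V in def2-TZVPD.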